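Start with the drawing alone: `O=[c:5]1[o:2][n:1][c:8]([CH2:9]c2ccccc2F)[o:3]1>>O=[C:5]=[O:2].Fc1ccccc1[CH2:9][N:1]=[C:8]=[O:3]`. The step drawn here, read from left to right, is a loss of carbon dioxide from a dioxazolone to an isocyanate (the Lossen type). The reactant `O=[c:5]1[o:2][n:1][c:8]([CH2:9]c2ccccc2F)[o:3]1` has a five-membered ring. C5 carries the exocyclic carbonyl oxygen and is bonded to O2 and O3. N1 stands between O2 and C8. C8 is bonded to O3 and N1 and carries the methylene carbon C9, and C9 in turn carries a benzene ring with a fluorine next to the point of attachment. On the right-hand side, C5 and O2 stand in carbon dioxide, `O=[C:5]=[O:2]`, and O3 stays on C8, with C9 now on N1, in `[O:3]=[C:8]=[N:1][CH2:9]c1ccccc1F`. Four bonds differ between the two sides: C9-N1 forms; C9-C8, N1-O2 and C5-O3 break. The methylene carbon C9 thus changes its neighbour, from C8 to N1, and the fluorinated ring travels with it.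

A drawing of the two ends tells nothing of the way between them, and that way needs checking. For what comes next, energies are given in electronic energy at B3LYP-D3(BJ)/def2-SVP in the gas phase, unless something else is named, and a barrier is counted from the minimum at the reactant end of the path. Throughout, bond orders are Wiberg bond orders in the IAO basis.

Where do C9, N1, O2 and O3 stand near the reactant end? At 2% of the stretch of the path in which the bonds change the electronic energy at B3LYP-D3(BJ)/def2-SVP in the gas phase is 7.4 kcal/mol above the minimum at the reactant end of the path, with C9-N1 at 2.41 Å (bond order 0.01), C9-C8 at 1.52 Å (0.98), N1-O2 at 1.47 Å (0.94), C5-O3 at 1.55 Å (0.79).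

How high is the pass these atoms must cross? The calculation gives a barrier of 38.0 kcal/mol in electronic energy above the minimum at the reactant end of the path at B3LYP-D3(BJ)/def2-SVP in the gas phase. Beside it stands a barrier of 42.3 kcal/mol in electronic energy above the minimum at the reactant end of the path at ωB97M-V/def2-TZVP//B3LYP-D3(BJ)/def2-SVP in the gas phase.

Where does the transition state lie? The transition state lies at 38% of the stretch of the path in which the bonds change. And by the bond orders? The four forming and breaking bonds have made 45% of their change in bond order at the transition state, on average: by that measure (under 40% early, over 60% late) it is central; where it lies on the way, in per cent of the stretch, is another measure.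

Does that average hide a gap between the bonds? Where does C5-O3 stand at the transition state against the two bonds on C9? At the transition state, C5-O3 is further along than C9-N1, and C5-O3 is further along than C9-C8 at the transition state. And N1-O2 against the same two? At the transition state, C9-N1 is less advanced than N1-O2, and N1-O2 is further along than C9-C8 at the transition state.

Over the whole path, do the four bonds change together, or one after the other? Along the path C5-O3 changes before C9-N1, and along the path C5-O3 changes before C9-C8. Likewise, along the path N1-O2 changes before C9-N1, and along the path N1-O2 changes before C9-C8. The path runs in one stage.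

Has C9 reached N1 at the last point of the stretch, and what is left of C9-C8? At 98% of the stretch of the path in which the bonds change the electronic energy at B3LYP-D3(BJ)/def2-SVP in the gas phase is 14.8 kcal/mol below the minimum at the reactant end of the path, with C9-N1 at 1.55 Å (bond order 0.85), C9-C8 at 2.06 Å (0.08), N1-O2 at 2.82 Å (0.00), C5-O3 at 2.57 Å (0.01). At 98% of that stretch the path is not yet at its end: the energy there lies 29.8 kcal/mol above the minimum at the product end of the path. The calculation finds a reaction energy of -44.6 kcal/mol in electronic energy between the minima at the two ends of the path at B3LYP-D3(BJ)/def2-SVP in the gas phase.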